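On the left of `c1csc([C:1]#[N+:6][O-:5])c1.C[C:9](CC#N)=[CH2:2]>>C[C@:9]1(CC#N)[O:5][N:6]=[C:1](c2cccs2)[CH2:2]1`, C1 carries a thiophene ring and is bonded to N6, which bears a formal positive charge and holds O5, with its formal negative charge. In the second molecule, C2 is a terminal methylene, while C9 bears a methyl group and a cyanomethyl group. The right-hand side joins these two molecules at both ends: C1-C2 forms and O5-C9 forms, and C2-C9 drops to a single bond. The product contains a five-membered ring. Read round that ring, the atoms run O5, N6, C1, C2, C9, and the drawing shows N6 doubly bonded to C1. The thiophene ring, the methyl group and the cyano group are drawn unchanged on both sides.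

As drawn, from left to right, this step is a 1,3-dipolar cycloaddition of a nitrile oxide to an alkene.

How high is the saddle point between these structures? Is its height one number, or does it depend on the method applied to the same geometry? And where does the path end?

An energy needs its terms fixed before it can be quoted: here the level is ωB97M-V/def2-TZVP//B3LYP-D3(BJ)/def2-SVP in the gas phase, energies are told in electronic energy and a barrier is measured from the separated molecules, save where something else is named. For this saddle point, the calculation finds a barrier that comes to 12.2 kcal/mol in electronic energy above the separated molecules at ωB97M-V/def2-TZVP//B3LYP-D3(BJ)/def2-SVP in the gas phase.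

The same structures can now be passed to other methods. With the saddle point and the minima on both sides kept as optimised at B3LYP-D3(BJ)/def2-SVP, the barrier in electronic energy above the separated molecules in the gas phase comes to 7.8 kcal/mol at B3LYP-D3(BJ)/def2-SVP, 13.2 kcal/mol at B3LYP/6-31G(d), 10.5 kcal/mol at PBE0-D3(BJ)/def2-TZVP and 12.2 kcal/mol at ωB97M-V/def2-TZVP. Two of these figures can also be read as shifts against the method that produced the geometries. In electronic energy in the gas phase, the change from B3LYP-D3(BJ)/def2-SVP to B3LYP/6-31G(d)//B3LYP-D3(BJ)/def2-SVP raises the barrier, counted from the separated molecules, by 5.4 kcal/mol. Likewise, in electronic energy in the gas phase, the change from B3LYP-D3(BJ)/def2-SVP to PBE0-D3(BJ)/def2-TZVP//B3LYP-D3(BJ)/def2-SVP raises the barrier, counted from the separated molecules, by 2.7 kcal/mol.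

What remains is the far end of the path, the ring as drawn. The step has a reaction energy of -40.4 kcal/mol in electronic energy between the minima at the two ends of the path at B3LYP-D3(BJ)/def2-SVP in the gas phase. The step has a reaction energy of -50.0 kcal/mol in electronic energy between the minima at the two ends of the path at ωB97M-V/def2-TZVP//B3LYP-D3(BJ)/def2-SVP in the gas phase.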